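Student: How far apart do the barriers of this step lie in two kinds of calculation, and what should I allow for on a next step of its class?

Tutor: Take the reaction as drawn, and start with what sits on and next to its reacting atoms: `COC(=O)C[C@H:5](C(C)C)[C:2](=O)[CH:4]=[N+:7]=[N-:8]>>COC(=O)C[C@H:5](C(C)C)[CH:4]=[C:2]=O.[N:7]#[N:8]`. The step drawn here, read from left to right, is a Wolff rearrangement.

The reactant is a diazo ketone with no ring in it. C2 is its carbonyl carbon, double-bonded to an oxygen that carries no label, and it stands directly between C4 and C5. C4 bears one hydrogen and the diazo group: it is double-bonded to N7, and N7 is double-bonded to N8, with a formal plus charge on N7 and a formal minus charge on N8. C5 is a stereocentre. Beside C2 it bears one hydrogen, an isopropyl group and a methylene group, and that methylene group carries a methyl ester. The ester group stands one carbon away from C5, and none of its bonds changes.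

Now take the bonds in turn. C4-N7 breaks, and N7 and N8 leave as a separate molecule of nitrogen, in which N7-N8 rises to a triple bond. C5-C2 breaks and C5-C4 forms, so the carbon with the isopropyl and methylene groups is now bonded to C4. C2-C4 rises to a double bond. The organic product, `COC(=O)C[C@@H:5]([CH:4]=[C:2]=O)C(C)C`, is a ketene: C2 now bears C4 and the oxygen, with a double bond to each, and C4 bears C5 and its hydrogen. Both products are neutral as drawn, with no formal charges.

Geometries from B3LYP-D3(BJ)/def2-SVP; on them electronic energies in the gas phase, barriers from the reactant at its lowest located minimum. This step's barrier reads 36.4 kcal/mol at M06-2X/def2-TZVP and 32.3 kcal/mol at ωB97M-V/def2-TZVP, a move by -4.1 kcal/mol. The 101 steps of its class computed alike show -4.0 kcal/mol in the median for that change, eight of ten between -4.3 kcal/mol and -3.7 kcal/mol: this step lies inside that span. The barrier at M06-2X/def2-TZVP with the class's median added came within 0.3 kcal/mol of the barrier at ωB97M-V/def2-TZVP in eight of ten or more of these steps: allow for as much on a next step of the class. This step's own sum, 32.4 kcal/mol, misses its barrier at ωB97M-V/def2-TZVP by 0.1 kcal/mol: within the allowance; with nothing added the two barriers lie 4.1 kcal/mol apart; this step is itself among the 101 steps counted.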